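Study notes: one fluorinated diene, six aldehydes, one varied group.

Start with the drawings. In the diene, `C[C:2](=[CH2:8])[C:7](F)=[CH2:4]`, the two inner carbons are C7 and C2, joined to each other. C7 carries the fluorine and C2 carries a methyl group. The outer ends are two methylene carbons: C4 sits on C7 and C8 sits on C2. The diene is common to all six members. The partner is an aldehyde, `C[CH:9]=[O:1]` in the methyl member, where C9 is the carbonyl carbon and O1 its oxygen. C9 holds one hydrogen and the group that varies, so the variation sits directly on a reacting atom.

The methyl member written out: `C[C:2](=[CH2:8])[C:7](F)=[CH2:4].C[CH:9]=[O:1]>>C[C:2]1=[C:7](F)[CH2:4][C@H:9](C)[O:1][CH2:8]1`.

Two bonds form, C4-C9 and C8-O1. C7-C2 rises to a double bond. C4-C7 drops to a single bond, C2-C8 drops to a single bond, and C9-O1 drops to a single bond. The product, `C[C:2]1=[C:7](F)[CH2:4][C@H:9](C)[O:1][CH2:8]1`, has a six-membered ring containing O1. At the transition state the reacting atoms form a ring of six atoms in every member.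

Now sort the partners by what stands on C9. Three groups hold only carbon and hydrogen: the methyl group, the ethyl group in `CC[CH:9]=[O:1]` and the cyclopropyl group in `[O:1]=[CH:9]C1CC1`. In `COC[CH:9]=[O:1]`, the methoxymethyl group puts an ether oxygen one carbon away from C9. In `COC(=O)[CH:9]=[O:1]`, the methoxycarbonyl group puts an ester carbonyl directly on C9. In `[O:1]=[CH:9]C(F)(F)F`, the trifluoromethyl group puts three fluorines on the carbon attached to C9.

From the structures the forecaster reasoned that the barrier would depend above all on how electrophilic C9 is. It expected that groups pulling electron density away from C9 would lower the barrier and that donating groups would raise it. The forecaster judged that the trifluoromethyl group would be the strongest withdrawer, so that aldehyde should have the lowest barrier. The ester group should also withdraw strongly. The forecaster expected that it would come just behind because conjugation would slightly delocalize the carbonyl. The methoxymethyl group should withdraw weakly through its oxygen, which would place it below the plain alkyl groups. Among those, the methyl group should come first as the least donating. The ethyl group should come next with a little more donation. The cyclopropyl group should be the most donating of all, since its ring would conjugate with the carbonyl like a small alkene, and it should carry the highest barrier.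

Convention for the rest of these notes: what follows is electronic energy at ωB97M-V/def2-TZVP on geometries from B3LYP-D3(BJ)/def2-SVP in the gas phase wherever nothing else is named, with each barrier counted from the separated molecules. Each member's transition state is the exo one; the endo paths are not compared here.

Start with the energy of the whole reaction for each partner. In the calculation, in rising order of the reaction energy in electronic energy between the separate, relaxed molecules of the two sides at ωB97M-V/def2-TZVP//B3LYP-D3(BJ)/def2-SVP in the gas phase: the trifluoromethyl member, -36.0 kcal/mol; the methoxycarbonyl member, -32.6 kcal/mol; the methoxymethyl member, -29.7 kcal/mol; the methyl member, -27.7 kcal/mol, and the ethyl member, -27.4 kcal/mol, about the same; the cyclopropyl member, -25.0 kcal/mol.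

With those six values in view, the line comes next. Across the series the barrier in electronic energy above the separated molecules at ωB97M-V/def2-TZVP//B3LYP-D3(BJ)/def2-SVP in the gas phase goes up as the reaction energy in electronic energy between the separate, relaxed molecules of the two sides at ωB97M-V/def2-TZVP//B3LYP-D3(BJ)/def2-SVP in the gas phase goes up. A line through the 6 members gives the barrier in electronic energy above the separated molecules at ωB97M-V/def2-TZVP//B3LYP-D3(BJ)/def2-SVP in the gas phase a slope of 1.2 kcal/mol per kcal/mol against the reaction energy in electronic energy between the separate, relaxed molecules of the two sides at ωB97M-V/def2-TZVP//B3LYP-D3(BJ)/def2-SVP in the gas phase, with r squared 0.95 and a scatter of 1.0 kcal/mol.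

As a test of that line, a line against the reaction energy in electronic energy between the separate, relaxed molecules of the two sides at ωB97M-V/def2-TZVP//B3LYP-D3(BJ)/def2-SVP in the gas phase that was fitted without the trifluoromethyl member puts the barrier in electronic energy above the separated molecules at ωB97M-V/def2-TZVP//B3LYP-D3(BJ)/def2-SVP in the gas phase of that member at 14.8 kcal/mol, which came out 2.2 kcal/mol too low.

On the sequence of the barriers themselves, the blind forecast that the barriers would rise in the order the trifluoromethyl member, the methoxycarbonyl member, the methoxymethyl member, the methyl member, the ethyl member and the cyclopropyl member holds as far as the calculation tells them apart: in rising order of the barrier in electronic energy above the separated molecules at ωB97M-V/def2-TZVP//B3LYP-D3(BJ)/def2-SVP in the gas phase: the trifluoromethyl member, 17.0 kcal/mol; the methoxycarbonyl member, 18.6 kcal/mol; the methoxymethyl member, 24.9 kcal/mol; the methyl member, 27.4 kcal/mol, and the ethyl member, 27.6 kcal/mol, about the same; the cyclopropyl member, 29.3 kcal/mol. The series covers a range of 12.3 kcal/mol between the lowest and the highest value of the barrier in electronic energy above the separated molecules at ωB97M-V/def2-TZVP//B3LYP-D3(BJ)/def2-SVP in the gas phase in the series.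

Does the reaction energy go along with the barrier here?

Among the six members, in every pair that differs in both, the lower barrier in electronic energy above the separated molecules at ωB97M-V/def2-TZVP//B3LYP-D3(BJ)/def2-SVP in the gas phase goes with the lower reaction energy between the separate, relaxed molecules of the two sides.

Next comes the bond from the diene to the carbonyl carbon, looked at in the optimised transition states. In rising order of the length of C4-C9 at the transition state: the methoxymethyl member, 1.98 Å; the ethyl member, 2.03 Å, and the cyclopropyl member, 2.04 Å, and the trifluoromethyl member, 2.04 Å, and the methyl member, 2.05 Å, about the same; the methoxycarbonyl member, 2.10 Å.

Does the C4-C9 distance go along with the barrier?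

Among the six members, in five of the nine pairs that differ in both, the lower barrier in electronic energy above the separated molecules at ωB97M-V/def2-TZVP//B3LYP-D3(BJ)/def2-SVP in the gas phase goes with the longer C4-C9 distance at the transition state, in the other four with the shorter: the two do not go one way together; in five further pairs the barrier differs though that distance does not.

Now the bond from the diene to the carbonyl oxygen. The optimised structures have a C8-O1 distance of 2.13 Å at the transition state of the trifluoromethyl member, a C8-O1 distance of 2.13 Å at the transition state of the methoxymethyl member and a C8-O1 distance of 2.04 Å at the transition state of the methyl member. The remaining three members have a C8-O1 distance of 2.06 Å at the transition state of the ethyl member, a C8-O1 distance of 2.02 Å at the transition state of the cyclopropyl member and a C8-O1 distance of 2.00 Å at the transition state of the methoxycarbonyl member.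

Does the C8-O1 distance go along with the barrier?

Among the six members, in eight of the eleven pairs that differ in both, the lower barrier in electronic energy above the separated molecules at ωB97M-V/def2-TZVP//B3LYP-D3(BJ)/def2-SVP in the gas phase goes with the longer C8-O1 distance at the transition state, in the other three with the shorter: the two do not go one way together; in three further pairs the barrier differs though that distance does not.

The charges are IAO charges and the bond orders are of Wiberg's kind, in the IAO basis, at B3LYP-D3(BJ)/def2-SVP.

Take the forming bonds in two members, the reference one and the test one. Here the two forming bonds have made 42% of their change in bond order on average at the transition state of the methyl member, and the two forming bonds have made 39% of their change in bond order on average at the transition state of the trifluoromethyl member. For the evenness of the two bonds, the calculation has a synchronicity of 0.92 at the transition state of the methoxycarbonyl member, a synchronicity of 0.86 at the transition state of the cyclopropyl member and a synchronicity of 0.85 at the transition state of the methyl member. The other three members come with a synchronicity of 0.83 at the transition state of the ethyl member, a synchronicity of 0.78 at the transition state of the trifluoromethyl member and a synchronicity of 0.76 at the transition state of the methoxymethyl member.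

Two members get a note of their own on the forming bonds. At the transition state of the trifluoromethyl member, C4-C9 is further along than C8-O1. At the transition state of the methoxymethyl member, C8-O1 is less advanced than C4-C9.

As for the place on the path, the transition state of the trifluoromethyl member is early, and the transition state of the methyl member is central.

Finally, the carbonyl carbon itself, where the varied group sits: in rising order of the charge on C9 at the transition state: the methoxycarbonyl member, 0.11 e, and the trifluoromethyl member, 0.11 e, about the same; the methoxymethyl member, 0.16 e, and the cyclopropyl member, 0.17 e, and the ethyl member, 0.17 e, and the methyl member, 0.17 e, about the same.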